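`c1ccc([C:4]#[N+:6][N-:1][C:9](C2CCC2)=[CH2:8])cc1`

What sits on the reacting atoms? As drawn, a phenyl ring stands on C4 and a cyclobutyl ring on C9, while C8 is a methylene end with two hydrogens: `c1ccc([C:4]#[N+:6][N-:1][C:9](C2CCC2)=[CH2:8])cc1>>c1ccc([C:4]2=[N:6][N:1]=[C:9](C3CCC3)[CH2:8]2)cc1`.

As drawn, from left to right, this step is a 1,5-electrocyclisation of an N-vinyl nitrile imine.

What is the reactant, bond by bond? It holds an open chain of five atoms, running C4, N6, N1, C9, C8. C4 is joined to N6 by a triple bond. N6 bears a formal positive charge and N1 a formal negative charge, and a single bond joins these two nitrogens. N1 is joined to C9 by a single bond, and C9 is joined to C8 by a double bond. The two ends of the chain are C4 and C8.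

Which bonds change as drawn? C4-C8 is the one new bond, and it links the two ends of the chain. No bond breaks. C9-C8 drops to a single bond. N1-C9 rises to a double bond. C4-N6 is a triple bond on the left and a double bond on the right.

Does any hydrogen change its place? None does. C8 bears two hydrogens on both sides of the arrow, and the phenyl and cyclobutyl rings stay on the carbons that carry them in the reactant.

What is new in the product? It is a five-membered ring of three carbons and two nitrogens, and it carries no formal charge. The former methylene end is now a ring methylene group.

Counted from the reactant at its lowest located minimum; in this class one molecule passes through the saddle point; all at B3LYP-D3(BJ)/def2-SVP in the gas phase, the geometries and harmonic frequencies too. Vibrations keep half a quantum each even at absolute zero: the zero-point energy; its change on the way to the saddle point goes into the barrier. This reaction's barrier: 17.1 kcal/mol in electronic energy, 16.5 kcal/mol with zero-point energy; the correction is -0.6 kcal/mol. Four in five of 99 counted reactions of the class show a correction from -0.8 kcal/mol to -0.5 kcal/mol, median -0.7 kcal/mol. A margin of 0.2 kcal/mol around the electronic barrier less 0.7 kcal/mol took in at least four in five of these reactions: keep it for a further reaction. What the median correction gives here, 16.4 kcal/mol, misses the computed 16.5 kcal/mol by 0.1 kcal/mol: inside the margin.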